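`Brc1ccc([C:9](=[O:8])[N-:5][N+:7]#[C:3]c2ccccc2)cc1`

Which bonds have to be made and broken among C3, N5, N7, O8 and C9 in `Brc1ccc([C:9](=[O:8])[N-:5][N+:7]#[C:3]c2ccccc2)cc1>>Brc1ccc(-[c:9]2[o:8][c:3](-c3ccccc3)[n:7][n:5]2)cc1`?

As drawn, from left to right, this step is a ring closure of an N-acyl nitrile imine to a 1,3,4-oxadiazole.

Which atoms gain a bond to a new partner? C3-O8 forms, and it is the one new bond of the step. C3 and O8 are unbound in the reactant, where they stand at the two ends of the open chain O8, C9, N5, N7, C3. No bond breaks as drawn. Every other change is a change of order along that chain.

What sits at the reacting atoms in the reactant? C9 is a carbonyl carbon: it carries O8, N5 and a para-bromophenyl ring. N5 bears a formal negative charge and is bonded to C9 and N7 alone. N7 bears a formal positive charge and is bonded to N5 and C3 alone. C3 carries an unsubstituted phenyl ring beside N7. None of the five atoms carries a hydrogen.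

What happens to the bonds of the chain? Read with the product's ring written with localised double bonds, C9-O8 drops to a single bond. N5-C9 rises to a double bond. C3-N7, a triple bond in the reactant, drops to a double bond.

What is new in the product? It holds a five-membered ring of two carbons, two nitrogens and one oxygen, and the formal charges of the reactant are absent from it. The two aryl groups now stand on the ring carbons on either side of the oxygen.

Electronic energies in the gas phase, barriers from the reactant at its lowest located minimum; both levels on geometries from B3LYP-D3(BJ)/def2-SVP.

From M06-2X/def2-TZVP to ωB97M-V/def2-TZVP this step's barrier goes from 8.5 kcal/mol to 5.3 kcal/mol: by -3.2 kcal/mol.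

That move has a median of -3.3 kcal/mol in its class (44 steps computed alike) and runs from -3.6 kcal/mol to -3.2 kcal/mol in eight of ten: this step lies at the upper edge of that span.

For a next step of this class computed alike: add the class's median to the barrier at M06-2X/def2-TZVP and allow for 0.3 kcal/mol: so near the sum came to the barrier at ωB97M-V/def2-TZVP in eight of ten or more of these steps.

For this step too the sum came within the allowance: 5.2 kcal/mol, 0.1 kcal/mol from its barrier at ωB97M-V/def2-TZVP.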